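The hydrogen member: `C/[N:7]=[CH:3]/[O:8][CH:6]=O>>C[N:7]([CH:3]=[O:8])[CH:6]=O`. The 4-(methoxycarbonyl)phenyl member: `COC(=O)c1ccc([C:6](=O)[O:8]/[CH:3]=[N:7]/C)cc1>>COC(=O)c1ccc([C:6](=O)[N:7](C)[CH:3]=[O:8])cc1`.

As drawn, from left to right, either reaction is a Mumm rearrangement.

One thing differs between the two structures: the group on C6. In the hydrogen member C6 carries a hydrogen, and in the 4-(methoxycarbonyl)phenyl member it carries a benzene ring with a methyl ester at the ring position opposite C6. The rest of the drawing is common to both. Each starting molecule is a short chain: a methyl group on N7, a double bond from N7 to C3, which bears one hydrogen, a single bond from C3 to O8, and a single bond from O8 to C6, a carbonyl carbon. So O8 links two carbons, and C6 with its carbonyl oxygen is an acyl group on O8. In both reactions N7-C6 forms and O8-C6 breaks, which hands the acyl group from oxygen to nitrogen. C3-O8 rises to a double bond and C3-N7 drops to a single bond. The changed group sits directly on C6, an atom that gains one bond and loses another; the methyl ester stands across the ring from C6, and none of its bonds changes as drawn. In each product N7 bears three carbons: that of the methyl group, C3, now a formyl carbon, and C6, still a carbonyl carbon. The hydrogen member ends with two formyl groups on one nitrogen; the 4-(methoxycarbonyl)phenyl member ends with one formyl group and one aroyl group, whose ring keeps its methyl ester.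

The energies at both levels rest on the geometries optimised at B3LYP-D3(BJ)/def2-SVP; the kind of energy and the medium stay the same throughout: electronic energy, in the gas phase; no lower barrier is named where the two lie within 1.0 kcal/mol; the two barriers have one kind of zero: the reactant at its lowest located minimum. The barriers at B3LYP/def2-SVP are 23.0 kcal/mol for the hydrogen member and 24.3 kcal/mol for the 4-(methoxycarbonyl)phenyl member; the gap is 1.3 kcal/mol, and the lower barrier is the hydrogen member's. The hydrogen member comes to a barrier of 22.8 kcal/mol at B3LYP-D3(BJ)/def2-SVP, the 4-(methoxycarbonyl)phenyl member to one of 22.5 kcal/mol; the gap, 0.3 kcal/mol, is too close to call. From B3LYP/def2-SVP to B3LYP-D3(BJ)/def2-SVP the hydrogen member's barrier moves by -0.2 kcal/mol and the 4-(methoxycarbonyl)phenyl member's by -1.8 kcal/mol; with its sign, as the 4-(methoxycarbonyl)phenyl member's barrier less the hydrogen member's, the gap reads +1.3 kcal/mol and then -0.3 kcal/mol: a move of 1.6 kcal/mol. Across 136 counted pairs of 109 reactions in this class, barriers move by 1.3 kcal/mol in the median, gaps by 0.6 kcal/mol, each taken without its sign; in eight of ten pairs the gap moves by 1.4 kcal/mol at most; the order that is called at B3LYP/def2-SVP, in 92 pairs, stands at B3LYP-D3(BJ)/def2-SVP in 67, is turned round in none and is too close to call in 25; the count holds this pair too. For a further pair of this class, what the gap is at B3LYP/def2-SVP serves as the estimate at B3LYP-D3(BJ)/def2-SVP, and 1.4 kcal/mol is what eight of ten keep within; against a gap's 0.6 kcal/mol, a barrier's own median move is 1.3 kcal/mol: twice as much or more; the 1.4 kcal/mol comes from the spread of the gaps' moves and holds nothing of the error of either level. Here the gap moves by 1.6 kcal/mol and so lies beyond the 1.4 kcal/mol that eight of ten keep; the hydrogen member has the lower barrier at B3LYP/def2-SVP; at B3LYP-D3(BJ)/def2-SVP the two are too close to call.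

How often such an estimate holds was counted on some computed cases of the class; for further cases it may hold less often.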